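Which groups sit on the reacting atoms in `CC[C:3](=[O:9])/[C:6](Br)=[C:1](/C)[O:8][SiH:7](C)C>>CC/[C:3]([O:9][SiH:7](C)C)=[C:6](\Br)[C:1](C)=[O:8]`? C3 bears an ethyl group and is doubly bonded to O9, which makes it a ketone carbon. C1 bears a methyl group and O8. C6 stands between C3 and C1, bears a bromine atom and is doubly bonded to C1. Si7, attached to O8, bears two methyl groups and one hydrogen. Neither side of the reaction holds a ring, and neither holds a formal charge.

The step drawn here, read from left to right, is a 1,5-shift of a silyl group between the two oxygens of a silyl enol ether of a 1,3-dicarbonyl compound.

What happens at silicon? The O8-Si7 bond breaks and a new O9-Si7 bond forms. One bond to silicon is lost, one is gained, and the two methyl groups and the hydrogen on Si7 stay in place.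

What happens along the chain that joins the two oxygens? That chain runs O9, C3, C6, C1, O8, and each of its four bonds changes. C1-O8 rises to a double bond and C6-C1 drops to a single bond. C3-C6 rises to a double bond and O9-C3 drops to a single bond.

What is new in the product, `CC/[C:3]([O:9][SiH:7](C)C)=[C:6](\Br)[C:1](C)=[O:8]`? The silyl group now stands on O9, the ketone group now lies at C1 with its methyl group, and the bromine-bearing C6 is doubly bonded to C3. The two ends of the chain carry different groups, ethyl on C3 and methyl on C1, so reactant and product are two different isomers.

Barriers from the reactant at its lowest located minimum, in electronic energy, in the gas phase, on geometries optimised at B3LYP-D3(BJ)/def2-SVP.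

This step's barrier reads 6.4 kcal/mol at B3LYP-D3(BJ)/def2-SVP and 7.3 kcal/mol at B3LYP-D3(BJ)/def2-TZVP, a move by +0.9 kcal/mol. That move has a median of +0.7 kcal/mol in its class (96 steps computed alike) and runs from +0.2 kcal/mol to +1.4 kcal/mol in eight of ten: this step lies inside that span. In eight of ten or more of these steps the class's median, added to the barrier at B3LYP-D3(BJ)/def2-SVP, gave the barrier at B3LYP-D3(BJ)/def2-TZVP to within 0.7 kcal/mol: on a next step of the class computed alike allow for that much. For this step the sum is 7.1 kcal/mol and the barrier at B3LYP-D3(BJ)/def2-TZVP 7.3 kcal/mol: 0.2 kcal/mol apart, within the allowance; taken as it is, the barrier at B3LYP-D3(BJ)/def2-SVP misses that at B3LYP-D3(BJ)/def2-TZVP by 0.9 kcal/mol; this step is itself among the 96 steps counted.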